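Which groups sit on or next to the reacting atoms in `C1CO[B:2]([CH2:5][CH:1]=[CH2:4])O1.FC(F)[CH:7]=[O:8]>>FC(F)[C@@H:7]([CH2:4][CH:1]=[CH2:5])[O:8][B:2]1OCCO1`? In the boron compound `[CH2:4]=[CH:1][CH2:5][B:2]1OCCO1`, B2 carries C5 and two ring oxygens. Those two oxygens are linked by a two-carbon bridge, so boron stands in a five-membered ring. C5 is a methylene carbon, bound to boron and to C1. C1 bears one hydrogen and a double bond to C4, and C4 is a terminal methylene end. In the aldehyde `[O:8]=[CH:7]C(F)F`, C7 bears one hydrogen and a difluoromethyl group beside its double bond to O8. The two fluorines stand on the carbon next to C7, and none stands on a reacting atom.

As drawn, from left to right, this step is an allylboration of an aldehyde.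

Which bonds are made and which are lost? Two bonds form. C4-C7 joins the terminal carbon of the allyl group to the aldehyde carbon, and B2-O8 joins boron to the aldehyde oxygen. One bond breaks: C5-B2, which takes the allyl group off boron. Three further bonds change their order. C1-C5 rises to a double bond, C4-C1 drops to a single bond, and O8-C7 drops to a single bond.

Through which end is the allyl group attached in the end? It is attached through C4, the carbon that is the terminal methylene end in the boron compound. C5, the carbon that held boron, is the terminal methylene end of the new double bond. The allyl group has thus changed the end by which it is bound.

What stands at each reacting atom in the product `[CH2:5]=[CH:1][CH2:4][C@@H:7]([O:8][B:2]1OCCO1)C(F)F`? C7 bears one hydrogen, the difluoromethyl group, O8 and C4, which makes four different groups, and it is drawn as a defined stereocentre. O8 links C7 to B2. Boron keeps its five-membered ring and now carries three oxygens.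

What shape do the reacting atoms take at the saddle point? In the calculation, C4, C1, C5, B2, O8 and C7 form a ring of six atoms, and the shape of that ring is a boat. All six bonds that change are edges of this ring.

How far a bond has come means the share that it has made of its change in Wiberg bond order between the path's two ends; energies are electronic, at B3LYP-D3(BJ)/def2-SVP, in the gas phase, counted from the complex of the two partners. 15.0 kcal/mol up to the saddle point, -39.0 kcal/mol from end to end of the path. The saddle point in numbers: C4-C7 2.37 Å (bond order 0.25), B2-O8 1.61 Å (bond order 0.62) and C5-B2 1.71 Å (bond order 0.73).

The 67 steps of its class, computed alike, have a median of 38% for how far the three forming and breaking bonds have come at the saddle point, and eight of ten lie between 29% and 45%; here it is 34% on the mean: this step lies inside that span. Cut in two at their median reaction energy, -36.4 kcal/mol, these steps part so: the more downhill half has its saddle points at a median of 34%, the other half at 43%: in this class the bonds have come less far at the saddle points of the more downhill steps; this step is of the more downhill half. Its class beside two others computed alike, in the order of their median reaction energies; each gives that median and the median of how far the bonds have come at the saddle points: this step's class, 67 steps: -36.4 kcal/mol, 38%; a 1,3-dipolar cycloaddition of a diazo compound to an alkene, 657 steps: -23.3 kcal/mol, 34%; a 1,5-shift of an acyl group between the two oxygens of an enol ester of a 1,3-dicarbonyl compound, 73 steps: +0.3 kcal/mol, 50%. At the more reliable ωB97M-V/def2-TZVP the median reaction energy for the 1,3-dipolar cycloaddition of a diazo compound to an alkene would be about -31 kcal/mol in place of -23.3 kcal/mol.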